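Which bonds have to change before `N/[CH:4]=[C:1](\O)[C:3](=O)[CH2:2]O` can become `N[CH:4]1[C:3](=O)[C:1]1(O)[CH2:2]O`? Two bonds are made, C2-C1 forms and C3-C4 forms. One bond, C2-C3, breaks. The double bond C1-C4 drops to a single bond. With labels the whole step is `N/[CH:4]=[C:1](\O)[C:3](=O)[CH2:2]O>>N[CH:4]1[C:3](=O)[C:1]1(O)[CH2:2]O`.

What does that amount to in the drawn structures? In the reactant the hydroxymethyl carbon C2 is attached to the carbonyl carbon C3. In the product C2 is attached to C1, the carbon that bears a hydroxyl group. C3, once freed from C2, is joined to C4, the carbon that bears the amino group. C1 was already joined to C3 and to C4, so a ring of three carbons closes in the product.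

How are the reacting atoms arranged at the saddle point? C1, C2, C3 and C4 form a ring of four atoms there.

What has to be fixed before any energy means something? The saddle point and the minima on both sides were optimised at B3LYP-D3(BJ)/def2-SVP in the gas phase, and every other level is a single point on those structures. The convention is this: what follows is electronic energy at B3LYP-D3(BJ)/def2-SVP in the gas phase wherever nothing else is named, with each barrier counted from the minimum at the reactant end of the path.

How high is the barrier, and what does each level make of it? According to the calculation, with the saddle point and the minima on both sides kept as optimised at B3LYP-D3(BJ)/def2-SVP, the barrier in electronic energy above the minimum at the reactant end of the path in the gas phase comes to 98.1 kcal/mol at B3LYP-D3(BJ)/def2-SVP, 98.2 kcal/mol at B3LYP/def2-SVP and 99.3 kcal/mol at ωB97M-V/def2-TZVP.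

Where does the product lie against the reactant? The geometry's own level yields a reaction energy in electronic energy between the minima at the two ends of the path at B3LYP-D3(BJ)/def2-SVP in the gas phase that comes to 47.2 kcal/mol. The next level has a reaction energy in electronic energy between the minima at the two ends of the path at B3LYP/def2-SVP//B3LYP-D3(BJ)/def2-SVP in the gas phase that comes to 47.2 kcal/mol. The third level returns a reaction energy in electronic energy between the minima at the two ends of the path at ωB97M-V/def2-TZVP//B3LYP-D3(BJ)/def2-SVP in the gas phase that comes to 43.5 kcal/mol.

What is the shift of the barrier against the geometry's own level? For the one level, going from B3LYP-D3(BJ)/def2-SVP to B3LYP/def2-SVP//B3LYP-D3(BJ)/def2-SVP, in electronic energy in the gas phase, moves the barrier, counted from the minimum at the reactant end of the path, by 0.1 kcal/mol, which counts as about the same. For the other, going from B3LYP-D3(BJ)/def2-SVP to ωB97M-V/def2-TZVP//B3LYP-D3(BJ)/def2-SVP, in electronic energy in the gas phase, raises the barrier, counted from the minimum at the reactant end of the path, by 1.2 kcal/mol.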